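`CC[C:4]([C+](C(F)(F)F)[CH:7]=[CH2:5])=[CH2:2]`

Two substituents sit on this cation, a trifluoromethyl group on the central carbon of the chain and an ethyl group on C4, the carbon next to it. The step as drawn is `CC[C:4]([C+](C(F)(F)F)[CH:7]=[CH2:5])=[CH2:2]>>CC[C:4]1=C(C(F)(F)F)[CH+:7][CH2:5][CH2:2]1`. As drawn, from left to right, this step is a 4 pi electrocyclic ring closure of a pentadienyl cation.

The reactant is an open-chain cation with a backbone of five carbons: C2, C4, the central carbon, C7 and C5. C2 is a methylene end with two hydrogens, double-bonded to C4. C4 carries the ethyl group and is joined to the central carbon, which holds the formal positive charge and the trifluoromethyl group. The third neighbour of that central carbon is C7, which bears one hydrogen and is double-bonded to C5, the second methylene end. So the two ends of the chain, C2 and C5, carry no substituent, and both substituents stand on inner carbons of the chain. C7 has only its hydrogen.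

The new bond joins the two ends of the chain: C5-C2 forms. C4-C2 drops to a single bond, and C5-C7 drops to a single bond. The product holds a five-membered ring of carbons. C2 and C5 are now ring methylene groups, C4 keeps its ethyl group and has a ring double bond to the carbon bearing the trifluoromethyl group, and C7 now bears the formal positive charge beside its one hydrogen.

Both barriers are electronic energies in the gas phase, counted from the reactant at its lowest located minimum, on geometries from B3LYP-D3(BJ)/def2-SVP. Between M06-2X/def2-TZVP and ωB97M-V/def2-TZVP this step's barrier moves by -0.9 kcal/mol: from 1.3 kcal/mol to 0.4 kcal/mol. Among the 87 steps of its class computed alike the median move is -1.2 kcal/mol; between -1.7 kcal/mol and -0.7 kcal/mol lie eight of ten: this step lies inside that span. A next step of this class computed alike: its barrier at M06-2X/def2-TZVP plus the class's median, give or take 0.5 kcal/mol, is what to expect at ωB97M-V/def2-TZVP: it held in eight of ten or more of these steps. For this step too the sum came within the allowance: 0.1 kcal/mol, 0.3 kcal/mol from its barrier at ωB97M-V/def2-TZVP; without the median added the miss is 0.9 kcal/mol; this step is one of the 87 steps counted.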